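The question is what number "the barrier" of the step `CO[C@H:7]1[CH:6]=[C:5](c2cccnc2)[C:9]1=O>>CO/[CH:7]=[CH:6]\[C:5](c1cccnc1)=[C:9]=O` stands for, and how that number depends on the kind of energy and on where the count starts.

C9-C7 breaks. C9-C5 rises to a double bond, C6-C7 rises to a double bond, and C5-C6 drops to a single bond. The drawn reactant holds a four-membered ring, with a methoxy group on C7, a pyridine ring on C5 and the carbonyl oxygen on C9. In the drawn product that ring is gone, and the methoxy group stands on C7 of an open chain.

As drawn, from left to right, this step is an electrocyclic ring opening of a cyclobutenone to a vinylketene.

Three questions are open. How high is the saddle point above the reactant? What becomes of that height on the way from bare electronic energy through zero-point energy and enthalpy to free energy, with its treatment of low modes and its standard state? From which minimum does the count start?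

The level is ωB97M-V/def2-TZVP//B3LYP-D3(BJ)/def2-SVP in the gas phase and the energies are given in electronic energy, unless something else is named; a barrier is counted from the reactant at its lowest located minimum.

The calculation gives this step a 37.2 kcal/mol barrier in electronic energy above the reactant at its lowest located minimum at ωB97M-V/def2-TZVP//B3LYP-D3(BJ)/def2-SVP in the gas phase.

The next term is zero-point energy. Zero-point energy is the vibrational energy that a molecule keeps even in its lowest vibrational state. With that term included, the step has a 35.6 kcal/mol barrier in electronic energy with zero-point energy above the reactant at its lowest located minimum at ωB97M-V/def2-TZVP//B3LYP-D3(BJ)/def2-SVP in the gas phase. Going from electronic energy to electronic energy with zero-point energy at B3LYP-D3(BJ)/def2-SVP in the gas phase lowers the barrier, counted from the reactant at its lowest located minimum, by 1.6 kcal/mol.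

Enthalpy is the next kind, and the computed value is a 35.5 kcal/mol barrier in enthalpy above the reactant at its lowest located minimum at ωB97M-V/def2-TZVP//B3LYP-D3(BJ)/def2-SVP in the gas phase. Going from electronic energy to enthalpy at B3LYP-D3(BJ)/def2-SVP in the gas phase lowers the barrier, counted from the reactant at its lowest located minimum, by 1.7 kcal/mol.

Free energy comes after it, where the step shows a 35.7 kcal/mol barrier in free energy (harmonic, 1 atm) above the reactant at its lowest located minimum at ωB97M-V/def2-TZVP//B3LYP-D3(BJ)/def2-SVP in the gas phase. Going from electronic energy to free energy (harmonic, 1 atm) at B3LYP-D3(BJ)/def2-SVP in the gas phase lowers the barrier, counted from the reactant at its lowest located minimum, by 1.5 kcal/mol.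

The treatment of the low modes enters with a 35.7 kcal/mol barrier in free energy (low modes after Grimme, 1 atm) above the reactant at its lowest located minimum at ωB97M-V/def2-TZVP//B3LYP-D3(BJ)/def2-SVP in the gas phase. The standard state enters with a 35.7 kcal/mol barrier in free energy (harmonic, 1 M) above the reactant at its lowest located minimum at ωB97M-V/def2-TZVP//B3LYP-D3(BJ)/def2-SVP in the gas phase. Both changes at once give a 35.7 kcal/mol barrier in free energy (low modes after Grimme, 1 M) above the reactant at its lowest located minimum at ωB97M-V/def2-TZVP//B3LYP-D3(BJ)/def2-SVP in the gas phase.

That leaves the zero. The path starts from a minimum at its reactant end, and that minimum is a starting point of its own. Counted from there, the step has a 36.7 kcal/mol barrier in electronic energy above the minimum at the reactant end of the path at ωB97M-V/def2-TZVP//B3LYP-D3(BJ)/def2-SVP in the gas phase.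

Where does the step lead? The step carries a 1.4 kcal/mol reaction energy in electronic energy between the minima at the two ends of the path at ωB97M-V/def2-TZVP//B3LYP-D3(BJ)/def2-SVP in the gas phase. The step also carries a -1.6 kcal/mol reaction energy in electronic energy between the minima at the two ends of the path at B3LYP-D3(BJ)/def2-SVP in the gas phase.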